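`[CH:7]#[N+:1][CH2-:4].COB(OC)/[CH:8]=[CH:2]/C`

Question: how high is the barrier when the three-atom unit C7, N1, C4 adds across the double bond C8-C2, and what does the transition state look like?

A forecaster had the drawn structures, the list of bonds that change, the level and the medium before it, and no number of the calculation. The whole reaction is `[CH:7]#[N+:1][CH2-:4].COB(OC)/[CH:8]=[CH:2]/C>>COB(OC)[C@@H:8]1[CH:7]=[N:1][CH2:4][C@H:2]1C`, and partner A is `[CH:7]#[N+:1][CH2-:4]`, which bears N1, C4 and C7, and partner B is `C/[CH:2]=[CH:8]/B(OC)OC`, which bears C2 and C8. As drawn, C7-C8 forms and C4-C2 forms, so a five-membered ring closes. In the same step C8-C2 drops to a single bond and N1-C7 drops from a triple to a double bond. The methyl group stands on C2 and the boron with its two methoxy groups stands on C8.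

The forecaster reasoned that C4 is the nucleophilic end of partner A, which is probably mistaken, since in such a nitrile ylide that end is usually the nitrile carbon, here C7. It reasoned that the empty orbital on boron makes C2 the electrophilic end of the double bond. The C4-C2 contact was therefore expected to be the closer and more developed of the two at the saddle point. The forecaster thought that C7 is the less nucleophilic end, on the same probably mistaken premise, and that it must bend out of line before it can bond, so the C7-C8 contact should still be long there. The forecaster judged partner A to be among the most reactive species of its kind, with a small gap between its filled orbital and the empty orbital of partner B, and a low barrier was expected from that. The forecaster assumed a strongly exergonic reaction, so the transition state should come early.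

Now the calculation, beginning with the geometry of the saddle point. The optimised structure has a C4-C2 distance of 2.34 Å at the transition state. On this contact, the forecast of 2.20 Å for C4-C2 came out 0.14 Å too short, which counts as a hit. The other contact shows a C7-C8 distance of 2.52 Å. The forecast of 2.80 Å for C7-C8 came out 0.28 Å too long.

How far have the bonds come at that point? A word on the measures used: bond orders are Wiberg bond orders in the IAO basis and charges are IAO charges, at B3LYP-D3(BJ)/def2-SVP. By these measures C4-C2 has made 29% of its change in bond order at the transition state, and C7-C8 has made 18% of its change in bond order. The two bonds within the partners stand as C8-C2 with a bond order of 1.60 and N1-C4 with a bond order of 1.43. As to charge passed between the partners, partner A has given up 0.14 e of charge at the transition state. Over both contacts, on average the two forming bonds stand at 24% of their change in bond order at the transition state. Concerning the place of the saddle point on the path, the blind forecast that the transition state would be early holds: the saddle point is early.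

The energies remain, and their convention comes with them: what follows is free energy (harmonic, 1 M) at ωB97M-V/def2-TZVP on geometries from B3LYP-D3(BJ)/def2-SVP in the gas phase wherever nothing else is named, with each barrier counted from the complex of the two partners. The path ends at a reaction energy of -59.0 kcal/mol in free energy (harmonic, 1 M) between the minima at the two ends of the path at ωB97M-V/def2-TZVP//B3LYP-D3(BJ)/def2-SVP in the gas phase. For the climb to the saddle point the calculation finds a barrier in free energy (harmonic, 1 M) above the complex of the two partners at ωB97M-V/def2-TZVP//B3LYP-D3(BJ)/def2-SVP in the gas phase that comes to 12.9 kcal/mol. Against this value, the blind forecast of 12.0 kcal/mol for the barrier in free energy (harmonic, 1 M) above the complex of the two partners at ωB97M-V/def2-TZVP//B3LYP-D3(BJ)/def2-SVP in the gas phase came out 0.9 kcal/mol too low, which counts as a hit.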